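`COC(=O)C[N+:6]([B-:1](F)(F)[CH2:3][CH:8]=[CH2:2])=[CH2:7]>>COC(=O)C[N:6]([B:1](F)F)[CH2:7][CH2:2][CH:8]=[CH2:3]`

`CCC[N+:6]([B-:1](F)(F)[CH2:3][CH:8]=[CH2:2])=[CH2:7]>>CCC[N:6]([B:1](F)F)[CH2:7][CH2:2][CH:8]=[CH2:3]`

The pair shown is made of two reactions of a single class: each time, from left to right as drawn, a transfer of the allyl group from boron to the imine carbon within the adduct of an allylborane with an imine, over a ring of six, giving an aminoborane.

Both reactions share one reacting core. On the left-hand side of each, N6 is bonded to B1 and double-bonded to the methylene carbon C7, with a formal positive charge on N6 and a formal negative charge on B1. Boron B1 carries two fluorine atoms and the allyl group, attached through its methylene carbon C3; within that group, C8 is double-bonded to the terminal carbon C2. The right-hand side of each is an uncharged aminoborane, in which a four-carbon chain runs from N6 through C7, C2 and C8 to the terminal carbon C3. Its new bond is C2-C7, and the bond C3-B1 is gone. C8-C3 rises to a double bond. C2-C8 drops to a single bond, and N6-C7 drops to a single bond. The one changed group stands on N6: the (methoxycarbonyl)methyl member carries a (methoxycarbonyl)methyl group there, and the propyl member carries a propyl group. On both sides of each reaction, this group sits on N6, an atom of the changing bond N6-C7, and next to C7 and B1, the atoms that belong to C2-C7 and C3-B1.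

Right-hand side less left-hand side, taken between the reactant and the product, each at its lowest located minimum: that is either member's reaction energy; lower means more negative or less positive, and a lower member is named only where the two differ by more than 1.0 kcal/mol; the same structures, those optimised in the gas phase, are used in both media; the reaction energies compared are electronic ones, from the single level B3LYP-D3(BJ)/def2-SVP. The (methoxycarbonyl)methyl member has a reaction energy of -26.1 kcal/mol in the gas phase, the propyl member one of -24.9 kcal/mol; the two differ by 1.2 kcal/mol, with the (methoxycarbonyl)methyl member the lower. The (methoxycarbonyl)methyl member's reaction energy in a conductor-like polarizable continuum model of acetonitrile amounts to -23.3 kcal/mol, the propyl member's to -18.9 kcal/mol; the difference comes to 4.4 kcal/mol, and the lower value belongs to the (methoxycarbonyl)methyl member. On paper, the propyl member's reaction forwards and the (methoxycarbonyl)methyl member's backwards add up to an exchange, whose energy is the propyl member's reaction energy less the (methoxycarbonyl)methyl member's. From the gas phase to the conductor-like model of acetonitrile, +2.8 kcal/mol is the shift of the (methoxycarbonyl)methyl member's reaction energy and +6.0 kcal/mol that of the propyl member's; with its sign, the difference is +1.2 kcal/mol before and +4.4 kcal/mol after the change, 3.2 kcal/mol apart. For this class the count runs over 182 pairs, which draw on 134 reactions: this change of medium shifts a reaction energy by 5.5 kcal/mol and the difference within a pair by 0.6 kcal/mol, median sizes; in eight pairs out of ten the difference changes by at most 1.2 kcal/mol; ranking is possible in the gas phase for 102 pairs: in the conductor-like model of acetonitrile the ranking comes out the same in 86, opposite in none, too close to call in 16; this pair was itself counted for the class. On a further pair from this class, the difference in the gas phase serves as the estimate in the conductor-like model of acetonitrile, to within 1.2 kcal/mol eight times out of ten; the ranking is kept in 86 of 102 ranked pairs; one reaction energy alone shifts by 5.5 kcal/mol in the median, at least double the 0.6 kcal/mol of a difference; whether the continuum model is right in itself, these counts do not say. For this pair the rule is off by 3.2 kcal/mol, a miss outside the 1.2 kcal/mol that covers eight pairs in ten; in the gas phase as in the conductor-like model of acetonitrile, the lower reaction energy belongs to the (methoxycarbonyl)methyl member.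

How often such an estimate holds was counted on some computed cases of the class; for further cases it may hold less often.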